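The ring of atoms in which the bonds change can be read from the reaction as drawn: `COC(=O)[c:7]1o[cH:4][cH:2][cH:6]1.N#Cc1cccc([CH:5]=[O:9])c1>>COC(=O)[C@@:7]12O[C@@H:4]([CH:2]=[CH:6]1)[O:9][C@H:5]2c1cccc(C#N)c1`. At the saddle point the reacting atoms C7, C6, C2, C4, O9 and C5 form a ring of six atoms, and the shape of the transition state is endo. As drawn, from left to right, this step is a hetero-Diels-Alder reaction of a diene with a heterodienophile.

In the five-membered ring of `COC(=O)[c:7]1[cH:6][cH:2][cH:4]o1`, C7 carries the ester group and is bonded to the ring oxygen, and C4 is bonded to that oxygen from the other side. In `N#Cc1cccc([CH:5]=[O:9])c1`, the aldehyde carbon C5 carries O9 and stands on a benzene ring that also bears the cyano group, with one ring carbon between the two points of attachment. Two bonds form: C7-C5 and C4-O9. C6-C2 rises to a double bond, while C7-C6, C2-C4 and C5-O9 each drop to a single bond. In the product, C7 is bonded to C5, C6, the ester carbon and the oxygen of the starting ring, and C4 is bonded to C2, O9 and that same oxygen.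

The saddle point and the minima on both sides were optimised at B3LYP-D3(BJ)/def2-SVP, and every other level here is a single point on those geometries. How high is the barrier at the level of the geometry? What does each other level give for this saddle point, and how far does each value lie from the reference? Unless something else is named, barriers are counted from the separated molecules and given in electronic energy, in the gas phase, at B3LYP-D3(BJ)/def2-SVP.

The calculation places the saddle point at a barrier of 23.4 kcal/mol above the separated molecules, in electronic energy at B3LYP-D3(BJ)/def2-SVP in the gas phase. The series of other levels opens with a barrier of 32.2 kcal/mol above the separated molecules, in electronic energy at B3LYP/6-31G(d)//B3LYP-D3(BJ)/def2-SVP in the gas phase. Next in the series stands a barrier of 22.5 kcal/mol above the separated molecules, in electronic energy at B3LYP-D3(BJ)/6-31G(d)//B3LYP-D3(BJ)/def2-SVP in the gas phase. The series continues with a barrier of 21.4 kcal/mol above the separated molecules, in electronic energy at M06-2X/6-31G(d)//B3LYP-D3(BJ)/def2-SVP in the gas phase. The closing pair of levels differs in basis set alone. One member of the pair gives a barrier of 23.8 kcal/mol above the separated molecules, in electronic energy at ωB97X-D/def2-SVP//B3LYP-D3(BJ)/def2-SVP in the gas phase. The other gives a barrier of 25.9 kcal/mol above the separated molecules, in electronic energy at ωB97X-D/6-311+G(d,p)//B3LYP-D3(BJ)/def2-SVP in the gas phase.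

Now the reaction energies, in the same order of levels. For the optimised minima the calculation has an 11.6 kcal/mol reaction energy between the separate, relaxed molecules of the two sides, in electronic energy at B3LYP-D3(BJ)/def2-SVP in the gas phase. The opening single point gives a 20.0 kcal/mol reaction energy between the separate, relaxed molecules of the two sides, in electronic energy at B3LYP/6-31G(d)//B3LYP-D3(BJ)/def2-SVP in the gas phase. Next stands a 10.2 kcal/mol reaction energy between the separate, relaxed molecules of the two sides, in electronic energy at B3LYP-D3(BJ)/6-31G(d)//B3LYP-D3(BJ)/def2-SVP in the gas phase. The series continues with a 4.0 kcal/mol reaction energy between the separate, relaxed molecules of the two sides, in electronic energy at M06-2X/6-31G(d)//B3LYP-D3(BJ)/def2-SVP in the gas phase. The closing pair begins with a 6.5 kcal/mol reaction energy between the separate, relaxed molecules of the two sides, in electronic energy at ωB97X-D/def2-SVP//B3LYP-D3(BJ)/def2-SVP in the gas phase. Its other member gives an 8.9 kcal/mol reaction energy between the separate, relaxed molecules of the two sides, in electronic energy at ωB97X-D/6-311+G(d,p)//B3LYP-D3(BJ)/def2-SVP in the gas phase.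

What remains is the distance of each of these barriers from the reference, again in the same order. For the opening level, in electronic energy in the gas phase, the change from B3LYP-D3(BJ)/def2-SVP to B3LYP/6-31G(d)//B3LYP-D3(BJ)/def2-SVP raises the barrier, counted from the separated molecules, by 8.8 kcal/mol. Next, in electronic energy in the gas phase, the change from B3LYP-D3(BJ)/def2-SVP to B3LYP-D3(BJ)/6-31G(d)//B3LYP-D3(BJ)/def2-SVP moves the barrier, counted from the separated molecules, by 0.9 kcal/mol: the two values count as about the same. For the third single point, in electronic energy in the gas phase, the change from B3LYP-D3(BJ)/def2-SVP to M06-2X/6-31G(d)//B3LYP-D3(BJ)/def2-SVP lowers the barrier, counted from the separated molecules, by 2.0 kcal/mol. In the closing pair, in electronic energy in the gas phase, the change from B3LYP-D3(BJ)/def2-SVP to ωB97X-D/def2-SVP//B3LYP-D3(BJ)/def2-SVP moves the barrier, counted from the separated molecules, by 0.4 kcal/mol: the two values count as about the same. Finally, in electronic energy in the gas phase, the change from B3LYP-D3(BJ)/def2-SVP to ωB97X-D/6-311+G(d,p)//B3LYP-D3(BJ)/def2-SVP raises the barrier, counted from the separated molecules, by 2.5 kcal/mol.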